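Exam question: how high is the barrier of the step `C[C@:6]12[C@@H]([N+](=O)[O-])[C@H](C3CC3)[C@H:1]([N:3]=[N:2]1)[N:5]=[N:4]2>>C[C:6]1=[N:2][N:3]=[CH:1][C@@H](C2CC2)[C@@H]1[N+](=O)[O-].[N:5]#[N:4]` at each level of theory, and how far does each value lie from that of the level at which the geometries were optimised?

Two bonds have to break, C6-N4 and N5-C1. Nothing new has to be joined: what is made are multiple bonds between atoms already linked. C6-N2 rises to a double bond, C1-N3 rises to a double bond, N3-N2 drops to a single bond, and the N4-N5 pair leaves as dinitrogen. C6 carries the methyl group and C1 a hydrogen. These two atoms are the bridgeheads of the bicycle, whose three bridges are N2-N3, N4-N5 and a pair of carbons. Of that pair, the carbon bound to C6 bears the nitro group and the carbon bound to C1 bears the cyclopropyl group. A six-membered ring remains.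

The step drawn here, read from left to right, is a retro-Diels-Alder loss of dinitrogen from the bicyclic adduct of an azine and an alkene.

The saddle point and the minima on both sides were optimised at B3LYP-D3(BJ)/def2-SVP, and every other level is a single point on those geometries. What does each level give for the barrier, and what for the reaction energy? How far does each barrier lie from the reference value?

The setting, unless another is named: electronic energy, B3LYP-D3(BJ)/def2-SVP, the gas phase; a barrier is measured from the reactant at its lowest located minimum.

The reference value is a barrier of 8.7 kcal/mol above the reactant at its lowest located minimum, in electronic energy at B3LYP-D3(BJ)/def2-SVP in the gas phase. The first single point brings a barrier of 8.4 kcal/mol above the reactant at its lowest located minimum, in electronic energy at B3LYP/6-31G(d)//B3LYP-D3(BJ)/def2-SVP in the gas phase. The next family of levels opens with a barrier of 12.0 kcal/mol above the reactant at its lowest located minimum, in electronic energy at PBE0-D3(BJ)/def2-SVP//B3LYP-D3(BJ)/def2-SVP in the gas phase. Its partner with the other basis set has a barrier of 11.3 kcal/mol above the reactant at its lowest located minimum, in electronic energy at PBE0-D3(BJ)/def2-TZVP//B3LYP-D3(BJ)/def2-SVP in the gas phase. The third family opens with a barrier of 13.1 kcal/mol above the reactant at its lowest located minimum, in electronic energy at ωB97X-D/def2-SVP//B3LYP-D3(BJ)/def2-SVP in the gas phase. Its partner gives a barrier of 12.1 kcal/mol above the reactant at its lowest located minimum, in electronic energy at ωB97X-D/6-311+G(d,p)//B3LYP-D3(BJ)/def2-SVP in the gas phase.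

Now the reaction energies, in the same sequence. The reference is a reaction energy between the separate, relaxed molecules of the two sides, in electronic energy at B3LYP-D3(BJ)/def2-SVP in the gas phase that comes to -34.1 kcal/mol. The first single point brings a reaction energy between the separate, relaxed molecules of the two sides, in electronic energy at B3LYP/6-31G(d)//B3LYP-D3(BJ)/def2-SVP in the gas phase that comes to -37.6 kcal/mol. The second family has a reaction energy between the separate, relaxed molecules of the two sides, in electronic energy at PBE0-D3(BJ)/def2-SVP//B3LYP-D3(BJ)/def2-SVP in the gas phase that comes to -26.1 kcal/mol, and its partner has a reaction energy between the separate, relaxed molecules of the two sides, in electronic energy at PBE0-D3(BJ)/def2-TZVP//B3LYP-D3(BJ)/def2-SVP in the gas phase that comes to -29.4 kcal/mol. The third family has a reaction energy between the separate, relaxed molecules of the two sides, in electronic energy at ωB97X-D/def2-SVP//B3LYP-D3(BJ)/def2-SVP in the gas phase that comes to -33.1 kcal/mol, and its partner has a reaction energy between the separate, relaxed molecules of the two sides, in electronic energy at ωB97X-D/6-311+G(d,p)//B3LYP-D3(BJ)/def2-SVP in the gas phase that comes to -36.2 kcal/mol.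

That leaves the distance of each barrier from the reference value.

From B3LYP-D3(BJ)/def2-SVP to B3LYP/6-31G(d)//B3LYP-D3(BJ)/def2-SVP the barrier, counted from the reactant at its lowest located minimum, moves by 0.3 kcal/mol, which counts as about the same; both barriers are in electronic energy in the gas phase.

From B3LYP-D3(BJ)/def2-SVP to PBE0-D3(BJ)/def2-SVP//B3LYP-D3(BJ)/def2-SVP the barrier, counted from the reactant at its lowest located minimum, rises by 3.3 kcal/mol; both barriers are in electronic energy in the gas phase.

From B3LYP-D3(BJ)/def2-SVP to PBE0-D3(BJ)/def2-TZVP//B3LYP-D3(BJ)/def2-SVP the barrier, counted from the reactant at its lowest located minimum, rises by 2.6 kcal/mol; both barriers are in electronic energy in the gas phase.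

From B3LYP-D3(BJ)/def2-SVP to ωB97X-D/def2-SVP//B3LYP-D3(BJ)/def2-SVP the barrier, counted from the reactant at its lowest located minimum, rises by 4.4 kcal/mol; both barriers are in electronic energy in the gas phase.

From B3LYP-D3(BJ)/def2-SVP to ωB97X-D/6-311+G(d,p)//B3LYP-D3(BJ)/def2-SVP the barrier, counted from the reactant at its lowest located minimum, rises by 3.4 kcal/mol; both barriers are in electronic energy in the gas phase.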